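As drawn, `[CH2:5]=[O+:8][O-:2].CO/[CH:9]=[CH:3]/C=O>>CO[C@H:9]1[CH2:5][O:8][O:2][C@@H:3]1C=O` has a methoxy group on C9 and a formyl group on C3, the two carbons of the alkene, while its partner's reacting carbon, C5, is a methylene end.

As drawn, from left to right, this step is a 1,3-dipolar cycloaddition of a carbonyl oxide to an alkene.

The left side holds two molecules. The carbonyl oxide `[CH2:5]=[O+:8][O-:2]` is the three-atom chain of C5, O8 and O2, with a formal positive charge on O8 and a formal negative charge on O2. The alkene `CO/[CH:9]=[CH:3]/C=O` is drawn trans about its double bond C9-C3. The right side holds one molecule, `CO[C@H:9]1[CH2:5][O:8][O:2][C@@H:3]1C=O`, a five-membered ring of C9, C5, O8, O2 and C3 that carries no formal charges. The new bonds are C5-C9, joining the methylene end to the methoxy-bearing carbon, and O2-C3, joining the terminal oxygen to the formyl-bearing carbon. No link between two atoms is gone: C5-O8 drops to a single bond, and C9-C3 drops to a single bond. C9 and C3 are stereocentres in the product as drawn.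

Energies, geometries and harmonic frequencies alike come from B3LYP-D3(BJ)/def2-SVP, gas phase; in this class two molecules become one; a reaction energy here is the product side's energy less the reactant side's, taken between the separate, relaxed molecules of the two sides; 298.15 K, every species an ideal gas at 1 atm.

The electronic reaction energy of this step, -55.3 kcal/mol, becomes -39.4 kcal/mol in free energy: the correction amounts to +15.9 kcal/mol.

+13.1 kcal/mol is the entropy term by itself: two freely moving molecules have become one, which trades translation and rotation for vibration; beside the entropy term stands +2.8 kcal/mol of zero-point energy and thermal enthalpy.

Leaving the class aside and counting all 22,021 computed steps in which two molecules become one, none larger than 28 non-hydrogen atoms, the median of the corrections is +18.1 kcal/mol and four in five fall between +16.1 kcal/mol and +19.7 kcal/mol; so a step of no known class is estimated by its electronic reaction energy plus 18.1 kcal/mol, with 2.0 kcal/mol as the margin. That count is mostly of cycloadditions, though, and a whole class of any kind can lie outside its margin, often at about 15 kcal/mol.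

Narrowed to this class (241 counted steps) the median correction is +17.9 kcal/mol and four in five fall between +17.2 kcal/mol and +18.6 kcal/mol; this step's own correction lies under that range.

On a further step of the class the estimate of the reaction energy in free energy is its electronic reaction energy plus 17.9 kcal/mol, give or take 0.7 kcal/mol, as far as that range reaches from the median; it is the correction's spread that the margin measures: how accurate the reaction energy is at this level is another matter.

On this step, by the count of molecules alone, -55.3 kcal/mol plus 18.1 kcal/mol gives -37.2 kcal/mol, 2.2 kcal/mol from the computed -39.4 kcal/mol: outside the count's margin of 2.0 kcal/mol.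

The class's rule on this step: -55.3 kcal/mol plus 17.9 kcal/mol gives -37.4 kcal/mol, 2.0 kcal/mol from the computed -39.4 kcal/mol, outside the class's margin of 0.7 kcal/mol; on this step the class's rule is the closer of the two.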